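The forecaster thought first of a methyl group that would have to travel. Look at what it saw: the reactant `[CH3:3][C@H:6]1[CH:2]=[CH:7][NH:8][C:4]1=O`, a ring of five atoms in which C6 carries the methyl carbon C3 and sits next to the carbonyl carbon C4, and the open chain `[H]/N=C/C=C\C(C)=O`. With labels the step is `O=[C:4]1[NH:8][CH:7]=[CH:2][C@@H:6]1[CH3:3]>>[H]/[N:8]=[CH:7]/[CH:2]=[CH:6]\[C:4](=O)[CH3:3]`. What has to happen? C3-C6 breaks, C3-C4 forms, and N8-C4 breaks, which opens the ring. In the drawn structures C6-C2 rises to a double bond, C2-C7 drops to a single bond, and C7-N8 rises to a double bond.

How did the forecaster get from there to a barrier? The forecaster reasoned that no charge would help the methyl group across. It reasoned that the amide bond would be costly to break, and that the reactant should therefore lie well stabilized. The forecaster pictured a methyl carbon bridging two carbons with one orbital toward both. Such a bridge, it thought, should be expensive, so the climb was expected to be very high.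

And the look of the saddle point? The forecaster argued that the open chain would give back too little for the amide that is given up. It expected the ring to be largely opened at the top of the path. The methyl carbon should then stand closer to C4 than to C6, with the C3-C6 distance expected to be only somewhat the greater of the two.

Now to the calculation, geometry first. You find the reacting atoms in a ring of six at the saddle point, and the calculation gives lengths of 1.85 Å for C3-C4 and 2.29 Å for C3-C6 and 1.51 Å for N8-C4 at the transition state. For reference, the ring starts with C3-C6 at 1.53 Å at the reactant end of the path and N8-C4 at 1.38 Å. The motion across the top belongs to a single imaginary frequency of 377i cm-1, and of the stretching of the three forming and breaking bonds in the imaginary mode, C3-C4 makes up 78%.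

How far has each bond come? One convention before you read on: charges are IAO charges and bond orders are Wiberg bond orders in the IAO basis, at B3LYP-D3(BJ)/def2-SVP. For the methyl carbon's old bond, C3-C6 has covered 77% of the way to its product bond order at the transition state. For its new one, C3-C4 has covered 53% of the way to its product bond order. For the amide bond, N8-C4 has covered 28% of the way to its product bond order. The ring is thus less open at the saddle point than the forecaster expected. On the sequence you can note that along the path C3-C4 changes before N8-C4, and along the path the bonds change in one stage. Over all three, the three forming and breaking bonds have made 53% of their change in bond order on average at the transition state.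

Now the energy, and again a convention: what follows is electronic energy at ωB97M-V/def2-TZVP on geometries from B3LYP-D3(BJ)/def2-SVP in the gas phase wherever nothing else is named, with each barrier counted from the minimum at the reactant end of the path. The calculation gives a 62.2 kcal/mol barrier in electronic energy above the minimum at the reactant end of the path at ωB97M-V/def2-TZVP//B3LYP-D3(BJ)/def2-SVP in the gas phase. Between the ends it gives a reaction energy of 31.5 kcal/mol in electronic energy between the minima at the two ends of the path at ωB97M-V/def2-TZVP//B3LYP-D3(BJ)/def2-SVP in the gas phase.

That leaves the guesses, one at a time. On the height of the climb, the blind forecast of 66.0 kcal/mol for the barrier in electronic energy above the minimum at the reactant end of the path at ωB97M-V/def2-TZVP//B3LYP-D3(BJ)/def2-SVP in the gas phase came out 3.8 kcal/mol too high. On where the saddle point lies along the path, the blind forecast that the transition state would be late does not hold: the transition state is central. On the new bond of the methyl carbon, the blind forecast of 1.98 Å for C3-C4 at the transition state came out 0.13 Å too long, which counts as a hit. On its old bond, the forecast of 2.08 Å for C3-C6 came out 0.21 Å too short.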